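`C[SiH:3](C)[CH2:7]/[CH:9]=[CH:1]/c1cccc([N+](=O)[O-])c1>>C[SiH:3](C)[C@H:1](c1cccc([N+](=O)[O-])c1)[CH:9]=[CH2:7]`

`C[SiH:3](C)[CH2:7]/[CH:9]=[CH:1]/c1ccc(Cl)cc1>>C[SiH:3](C)[C@@H:1](c1ccc(Cl)cc1)[CH:9]=[CH2:7]`

The two reactions drawn here belong to one class: read from left to right, each is a 1,3-silyl shift of an allylsilane.

What stays the same in both is the reacting frame. The 3-nitrophenyl member and the 4-chlorophenyl member each start from a three-carbon chain made of C7, C9 and C1. A dimethylsilyl group, a silicon carrying two methyl groups and one hydrogen, sits on the methylene end, C7. C9 and C1 share the double bond, and an aryl ring is attached to C1.

In both reactions, Si3-C1 forms and Si3-C7 breaks. Along the chain, C7-C9 rises to a double bond and C9-C1 drops to a single bond. The two methyl groups and the hydrogen stay on silicon throughout.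

The one thing changed from member to member is the aryl group on C1, and C1 is the atom that takes up the silicon. The varied group therefore sits directly on a reacting atom. In the 3-nitrophenyl member, the ring has a nitro group meta to the ring carbon bound to C1. In the 4-chlorophenyl member, it has a chlorine para to that carbon.

Each product is an isomer of its starting material. C1 now holds a hydrogen, the silicon, the aryl ring and a vinyl group made of C9 and C7, so it is a stereocentre, and each product is drawn as one enantiomer.

Both members' barriers are counted from the reactant at its lowest located minimum; electronic energy and the level B3LYP-D3(BJ)/def2-SVP apply to every barrier here; a gap is called only where it is larger than 1.0 kcal/mol; no structure is optimised anew in the solvent model: the geometries are the gas-phase ones.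

In the gas phase, the 3-nitrophenyl member has a barrier of 46.9 kcal/mol and the 4-chlorophenyl member one of 48.2 kcal/mol; the 3-nitrophenyl member's is the lower by 1.3 kcal/mol.

In a conductor-like polarizable continuum model of acetonitrile the calculation gives 45.5 kcal/mol for the 3-nitrophenyl member and 46.6 kcal/mol for the 4-chlorophenyl member; between the two lies a gap of 1.1 kcal/mol, the 3-nitrophenyl member being the lower.

With the change of medium the 3-nitrophenyl member's barrier moves by -1.4 kcal/mol and the 4-chlorophenyl member's by -1.6 kcal/mol; with its sign, as the 4-chlorophenyl member's barrier less the 3-nitrophenyl member's, the gap reads +1.3 kcal/mol and then +1.1 kcal/mol: a move of 0.2 kcal/mol.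

For the 257 pairs counted in this class, which 198 reactions make up, a single barrier moves by a median of 1.1 kcal/mol, the gap of a pair by a median of 0.3 kcal/mol, signs left aside; eight of ten gaps stay within 0.9 kcal/mol; among the 166 pairs with a called gap in the gas phase the order is the same in the conductor-like model of acetonitrile for 160, the other way round for none and too close to call for 6; the count takes in this pair too.

Where a further pair of the class comes in, the estimate of the gap in the conductor-like model of acetonitrile is the gap in the gas phase, to within 0.9 kcal/mol in eight cases of ten; the barriers themselves move at least twice as far: 1.1 kcal/mol in the median against 0.3 kcal/mol; these numbers leave aside how near the continuum model comes to the truth.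

With 0.2 kcal/mol, the move of this pair's gap lies within the allowance of 0.9 kcal/mol; and the order stands: the lower barrier is the 3-nitrophenyl member's in the gas phase and in the conductor-like model of acetonitrile.

How often such an estimate holds was counted on some computed cases of the class; for further cases it may hold less often.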